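`O=[c:5]1[o:3][c:8](-c2ccccc2)[n:9][n:7]1-c1ccc(Br)cc1`

The bonds to name are C8-O3 and N7-C5, in the reaction `O=[c:5]1[o:3][c:8](-c2ccccc2)[n:9][n:7]1-c1ccc(Br)cc1>>O=[C:5]=[O:3].Brc1ccc([N-:7][N+:9]#[C:8]c2ccccc2)cc1`. As drawn, from left to right, this step is a loss of carbon dioxide from a 1,3,4-oxadiazol-2(3H)-one to a nitrile imine.

The reactant is a five-membered ring of two carbons, two nitrogens and one oxygen, with an aryl group on each of two ring atoms and no hydrogen on any ring atom. C5 is the carbonyl carbon: it carries an oxygen outside the ring and has O3 and N7 as its ring neighbours. O3 links C5 to C8. C8 carries a plain phenyl group and is doubly bonded to N9, and N9 is joined to N7. N7 carries a phenyl ring with bromine para to the nitrogen.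

The product side holds two molecules. One is carbon dioxide, built from C5, O3 and the carbonyl oxygen. The other is an open chain of three atoms, N7, N9 and C8, with the bromine-bearing ring at the N7 end and the plain phenyl group at the C8 end.

C8-O3 breaks and N7-C5 breaks, which cuts the ring at two places. No bond appears between atoms that were unbonded in the reactant. C5-O3 rises to a double bond, and C8-N9 is drawn triple in the chain. N7 now has two neighbours and a formal negative charge, N9 has a formal positive charge, and C8 has two neighbours in place of three.

The geometries come from B3LYP-D3(BJ)/def2-SVP and stay the same at both levels; by reaction energy is meant the difference between the separate, relaxed molecules of the two sides; the comparison is of electronic energies in the gas phase. From B3LYP-D3(BJ)/def2-SVP to B3LYP-D3(BJ)/def2-TZVP this step's reaction energy goes from 43.5 kcal/mol to 36.0 kcal/mol; the shift is -7.5 kcal/mol. For this class (111 counted steps), the median shift is -7.5 kcal/mol, with eight of ten between -7.9 kcal/mol and -6.9 kcal/mol; this step, one of those counted, lies inside that span. As to a further step of the class, take 7.5 kcal/mol off the value at B3LYP-D3(BJ)/def2-SVP, and the result estimates its reaction energy at B3LYP-D3(BJ)/def2-TZVP; the margin is 0.6 kcal/mol, that span's farthest reach from its median; that margin is on the change of level alone. Worked on this step, 43.5 kcal/mol less 7.5 kcal/mol makes 36.0 kcal/mol: the value at B3LYP-D3(BJ)/def2-TZVP, to the tenth. B3LYP-D3(BJ)/def2-TZVP puts this step's reaction energy too low: on the same geometries ωB97M-V/def2-TZVP gives +48.2 kcal/mol.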